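The pyrone `COC(=O)[c:5]1c(=O)o[cH:7][cH:1][cH:6]1` carries a methyl ester group on C5, and C5 is bonded to the ring carbonyl carbon as well as to C6; C7 bears one hydrogen and is bonded to the ring oxygen. The alkene `COC(=O)O[CH:9]=[CH2:2]` has an unsubstituted methylene end, C2, while C9 bears one hydrogen and the oxygen of a methyl carbonate group. The product drawn is `COC(=O)O[C@H:9]1[C@H:7]2OC(=O)[C@:5](C(=O)OC)([CH:6]=[CH:1]2)[CH2:2]1`. The step drawn here, read from left to right, is a Diels-Alder reaction of a 2-pyrone with an alkene. Two bonds are new on the product side: C5-C2 joins the ring carbon that bears the ester group to the methylene end, and C7-C9 joins the ring carbon next to the ring oxygen to the carbon that bears the carbonate oxygen. No atom leaves, and no link between two atoms is gone from the drawing. C5-C6 drops to a single bond, C1-C7 drops to a single bond, and C2-C9 drops to a single bond, while C6-C1 rises to a double bond. On the product side, C5 has four carbon neighbours: the ester carbon, the ring carbonyl carbon, C6 and C2. C7 carries one hydrogen, the ring oxygen, C1 and C9. C9 carries one hydrogen, the carbonate oxygen, C7 and C2. The product is bicyclic: C5 and C7 are the bridgeheads, linked by three bridges of two atoms each, namely C6 and C1, C2 and C9, and the carbonyl carbon with the ring oxygen. Each reaction energy is taken between the separate, relaxed molecules of the two sides; only the level of the energy changes: the geometries are those of B3LYP-D3(BJ)/def2-SVP; all energies are electronic energies in the gas phase. For this step the calculation gives a reaction energy of -26.4 kcal/mol at B3LYP-D3(BJ)/def2-SVP and of -19.7 kcal/mol at B3LYP-D3(BJ)/def2-TZVP; that is a shift of +6.7 kcal/mol. In this class, with 317 steps counted, the same change of level shifts the reaction energy by +7.0 kcal/mol in the median, by +6.2 kcal/mol to +8.4 kcal/mol in eight of ten; this step is among those counted and lies inside that span. With a further step of this class in hand, add 7.0 kcal/mol to the value at B3LYP-D3(BJ)/def2-SVP, and the result estimates its reaction energy at B3LYP-D3(BJ)/def2-TZVP; the margin is 1.4 kcal/mol, as far as that span reaches from the median; that margin is on the change of level alone. On this step: -26.4 kcal/mol plus 7.0 kcal/mol gives -19.4 kcal/mol, against -19.7 kcal/mol at B3LYP-D3(BJ)/def2-TZVP; 0.3 kcal/mol apart, inside the margin. This step's reaction energy is better taken from ωB97M-V/def2-TZVP, which on the same geometries gives -32.4 kcal/mol.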